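`C=C[N:5]=[N+:9]=[N-:7].Fc1ccccc1[C:1]#[CH:3]>>C=C[n:5]1[n:9][n:7][c:1](-c2ccccc2F)[cH:3]1`

`C=CC[N:5]=[N+:9]=[N-:7].Fc1ccccc1[C:1]#[CH:3]>>C=CC[n:5]1[n:9][n:7][c:1](-c2ccccc2F)[cH:3]1`

The pair shown is made of two reactions of a single class: from left to right as drawn, a 1,3-dipolar cycloaddition of an azide to an alkyne each time.

The single change between the two structures is the group on N5: a vinyl group in the vinyl member, an allyl group in the allyl member. On the left-hand side of each reaction stand two molecules. One is an azide, with its three nitrogens in the chain N5, N9, N7, the formal positive charge on N9 and the formal negative charge on N7. The other is an alkyne whose triple bond joins C1, which bears a fluorophenyl ring, to C3, which bears a hydrogen. On the right-hand side of each stands one molecule, with a five-membered ring of N5, N9, N7, C1 and C3 and no formal charges. Two bonds form that the left-hand side lacks: N5-C3 and N7-C1. They close the ring. The triple bond between C3 and C1 is gone, as is the charged chain of double bonds through N5, N9 and N7; each of these pairs of atoms stays bonded, now within the ring. In the vinyl member the group sits on N5, an atom whose bonds change, through a carbon that itself carries the carbon-carbon double bond. In the allyl member the group sits on N5 through a methylene carbon, and the carbon-carbon double bond stands beyond that methylene. On the right-hand side N5 is a ring atom, and each group is a substituent there.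

One definition serves both members: right-hand side less left-hand side, taken between the separate, relaxed molecules of the two sides; the structures of reactants and products were optimised once, in the gas phase, and both media use them; the reaction energies compared are electronic ones, from the single level B3LYP-D3(BJ)/def2-SVP; lower means more negative or less positive, and a lower member is named only where the two differ by more than 1.0 kcal/mol.

For the reaction energy in the gas phase the calculation returns -75.2 kcal/mol for the vinyl member and -78.2 kcal/mol for the allyl member, so that the allyl member lies 3.0 kcal/mol lower.

Taken in a conductor-like polarizable continuum model of acetonitrile, the reaction energy is -75.5 kcal/mol in the vinyl member's case and -78.9 kcal/mol in the allyl member's: a difference of 3.4 kcal/mol, and the allyl member lies lower.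

On paper, the allyl member's reaction forwards and the vinyl member's backwards add up to an exchange, whose energy is the allyl member's reaction energy less the vinyl member's.

The vinyl member's reaction energy shifts by -0.3 kcal/mol between the gas phase and the conductor-like model of acetonitrile; the allyl member's shifts by -0.7 kcal/mol; that takes the difference from -3.0 kcal/mol to -3.4 kcal/mol: a change of 0.4 kcal/mol.

From 327 reactions of this class 420 pairs were formed and counted: a pair's difference changes by a median of 0.4 kcal/mol, against 1.2 kcal/mol for a reaction energy alone, both as sizes; in eight pairs out of ten the change is 1.0 kcal/mol or less; a lower member can be named in the gas phase in 264 pairs: in the conductor-like model of acetonitrile the same member is lower in 215, the other in 1, and the call is too close in 48; this pair was itself counted.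

On a further pair from this class, the difference in the conductor-like model of acetonitrile can be put equal to the one in the gas phase, a rule that is off by 1.0 kcal/mol or less eight times out of ten; in 215 of the 264 ranked pairs the lower member stays the same; the 0.4 kcal/mol of a difference compares with 1.2 kcal/mol for a reaction energy on its own: at least double; the accuracy of the continuum model is not what these counts test.

In this pair the difference changes by 0.4 kcal/mol, within the rule's 1.0 kcal/mol; the allyl member stays the lower member, in the gas phase and in the conductor-like model of acetonitrile.

How often such an estimate holds was counted on some computed cases of the class; for further cases it may hold less often.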